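`[CH:4]#[N+:8][NH-:1].C1CC[C:9](=[O:7])C1`

Five atoms make up the ring in which the bonds change: C4, N8, N1, C9 and O7. The reaction as drawn is `[CH:4]#[N+:8][NH-:1].C1CC[C:9](=[O:7])C1>>C1CC[C:9]2(C1)[NH:1][N:8]=[CH:4][O:7]2`. The step drawn here, read from left to right, is a 1,3-dipolar cycloaddition of a nitrile imine to a carbonyl group. The three-atom reactant `[CH:4]#[N+:8][NH-:1]` is a chain: C4 carries one hydrogen and is triple-bonded to N8, N8 bears a formal positive charge, and N1, bonded to N8, carries one hydrogen and a formal negative charge. The ketone `[O:7]=[C:9]1CCCC1` holds its carbonyl group at C9, a ring carbon double-bonded to O7. C4 and N1 are the two ends of the chain, and C9 and O7 are the two atoms of the carbonyl group, so joining each end of the chain to one atom of that group closes a new ring. Two bonds form, C4-O7 and N1-C9. O7-C9 drops to a single bond. C4-N8, drawn triple on the left, drops to a double bond. In the product `[CH:4]1=[N:8][NH:1][C:9]2(CCCC2)[O:7]1`, the new ring runs through C4, N8, N1, C9 and O7; C9 belongs both to this ring and to the carbon ring of the ketone; the formal charges are gone, and C4 and N1 each keep their hydrogen.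

The path is followed through bond orders and energies. Here the charges are IAO charges and the bond orders are of Wiberg's kind, in the IAO basis. What follows is electronic energy at B3LYP-D3(BJ)/def2-SVP in the gas phase wherever nothing else is named, with each barrier counted from the complex of the two partners. Attention goes to O7 and C9, the two atoms of the carbonyl group, and to C4 and N1, the ends of the chain: at 2% of the stretch of the path in which the bonds change the electronic energy at B3LYP-D3(BJ)/def2-SVP in the gas phase is 8.2 kcal/mol above the complex of the two partners, with C4-O7 at 2.37 Å (bond order 0.06), N1-C9 at 2.56 Å (0.07). Where does the transition state lie? The transition state lies at 38% of the stretch of the path in which the bonds change. How high does it stand? The climb to it comes out as a barrier of 15.9 kcal/mol in electronic energy above the complex of the two partners at B3LYP-D3(BJ)/def2-SVP in the gas phase, and beside it stands a barrier of 16.6 kcal/mol in electronic energy above the complex of the two partners at ωB97M-V/def2-TZVP//B3LYP-D3(BJ)/def2-SVP in the gas phase. How much of the change in bond order have C4-O7 and N1-C9 made there? The two forming bonds have made 29% of their change in bond order at the transition state, on average: by that measure (under 40% early, over 60% late) it is early; where it lies on the way, in per cent of the stretch, is another measure. The path has a single stage. Look again at C4-O7 and N1-C9: at 98% of the stretch of the path in which the bonds change the electronic energy at B3LYP-D3(BJ)/def2-SVP in the gas phase is 33.1 kcal/mol below the complex of the two partners, with C4-O7 at 1.39 Å (bond order 1.02), N1-C9 at 1.62 Å (0.90). The point at 98% of that stretch is not the path's end: its energy stands 5.5 kcal/mol above the minimum at the product end of the path. The path has a reaction energy in electronic energy between the minima at the two ends of the path at B3LYP-D3(BJ)/def2-SVP in the gas phase that comes to -38.6 kcal/mol.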